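A four-membered ring of reacting atoms with poor overlap: that was what the forecaster pictured on seeing `[H]/N=[C:8](/[NH2:7])[N:5](C)[C:4](=C)N` beside `C[N:5]=[C:8]=N` and `C=[C:4](N)[NH2:7]`. What has to be known before anything else is which bonds change. As drawn, C4-N7 forms, N5-C4 breaks and C8-N7 breaks, so the amino group N7 stands on C8 in the reactant and on C4 in the product, and one molecule has become two.

How high should such a step stand? The forecaster reasoned that C4 would repel the lone pair of N7, since it mistook C4 for a nucleophilic carbon, though the nucleophilic end of this enamine-type double bond is the terminal CH2. The forecaster argued that N5 would have to reshape itself to give up C4 and feed its lone pair into the bond to C8. It thought that the products would be the poorer side in energy. From these grounds the forecaster expected a high barrier, and it expected a late transition state. On the lengths, the forecaster guessed that C4-N7 would already be fairly short, though still the longer of the two. It reasoned that N5-C4 would be stretched somewhat less, since the cleavage at C4 should stay the less advanced of the two changes.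

What does the saddle point itself look like? The calculation gives 1.69 Å for C4-N7 and 1.76 Å for N5-C4 and 1.49 Å for C8-N7 at the transition state. Which of the two bonds at C4 is the longer one? For these two, C4-N7 at the transition state, 1.69 Å, is shorter than N5-C4, 1.76 Å. The forecaster's guess that C4-N7 would be the longer one does not hold.

Lengths alone do not tell how far a bond has changed, and for that a definition is needed: the charges are IAO charges and the bond orders are of Wiberg's kind, in the IAO basis, at B3LYP-D3(BJ)/def2-SVP on the data set's geometries. On that footing the calculation gives a C4-N7 bond order of 0.64 at the transition state, and an N5-C4 bond order of 0.55. The third bond of the ring shows a C8-N7 bond order of 0.87, and the fourth shows an N5-C8 bond order of 1.28. How far has each come? In shares of the change, C4-N7 has made 58% of its change in bond order, and N5-C4 has made 49% of its change in bond order. For the bond that N7 gives up, C8-N7 has made 24% of its change in bond order. Of the two bonds at N7, at the transition state, C8-N7 is less advanced than C4-N7. Over the whole ring, on average the three forming and breaking bonds stand at 44% of their change in bond order at the transition state.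

Now the energies, and here one must ask what kind they are and whose. In what comes next, energies are given in electronic energy at B3LYP-D3/TZVP in the gas phase, unless something else is named, and a barrier is counted from the reactant as the data set optimised it on its own. The energies are the RGD1 data set's own, at B3LYP-D3/TZVP; the set assigned the saddle point to this reaction with a trained classifier and reports no path followed from it at a DFT level; bond orders and charges are ours, at B3LYP-D3(BJ)/def2-SVP on the data set's geometries. The calculation gives a 63.8 kcal/mol barrier in electronic energy at B3LYP-D3/TZVP in the gas phase (above the reactant as the data set optimised it on its own). Where do the two products stand? The calculation gives a reaction energy of 17.5 kcal/mol in electronic energy at B3LYP-D3/TZVP in the gas phase (between the molecules of the two sides, each as the data set optimised it on its own). For the back reaction it gives a reverse barrier of 46.3 kcal/mol in electronic energy at B3LYP-D3/TZVP in the gas phase (above the separate products, each as the data set optimised it on its own).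

That leaves the four guesses, one at a time. On the height: the blind forecast of 47.0 kcal/mol for the barrier in electronic energy at B3LYP-D3/TZVP in the gas phase (above the reactant as the data set optimised it on its own) came out 16.8 kcal/mol too low. On the look of the saddle point: the blind forecast that the transition state would be late does not hold: the saddle point is central. On the forming bond: the blind forecast of 1.92 Å for C4-N7 at the transition state came out 0.23 Å too long. On the breaking bond at C4: the forecast of 1.86 Å for N5-C4 came out 0.10 Å too long, which counts as a hit.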